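Start with the groups you can read straight off the drawing of the whole reaction: `C[C:9](C(=[OH+])/[CH:6]=[CH:7]/c1ccccc1)=[CH2:2]>>C[C+:9]1C(O)=[CH:6][C@H:7](c2ccccc2)[CH2:2]1`. The step drawn here, read from left to right, is a Nazarov cyclisation.

What sits on the reacting atoms in the reactant? C2 is a bare methylene end, with two hydrogens and a double bond to C9. C9 carries a methyl group and is bonded to the central carbon, the one that holds the protonated oxygen. On the other side of that central carbon stands C6, which has one hydrogen and a double bond to C7. And C7? It bears one hydrogen and the phenyl ring. You therefore have a chain with two carbon-carbon double bonds, one on each side of the central carbon, and the positive formal charge stands on the oxygen, which also bears a hydrogen.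

Which bonds change? The two ends of that chain, C2 and C7, are unconnected in the reactant, and C2-C7 forms in this step. C2-C9 drops to a single bond, and C6-C7 drops to a single bond.

What is new in the product, `C[C+:9]1[CH2:2][C@@H:7](c2ccccc2)[CH:6]=C1O`? You now see a five-membered carbon ring, closed by the new bond. The oxygen is a hydroxyl group on the central carbon, and a carbon-carbon double bond joins that carbon to C6. The positive formal charge stands on C9, which keeps its methyl group. C7 bears its hydrogen and phenyl ring as a stereocentre, and C2 is a ring methylene.

Gas phase, electronic energies, barriers from the reactant at its lowest located minimum; the geometries come from B3LYP-D3(BJ)/def2-SVP. From B3LYP-D3(BJ)/def2-SVP to B3LYP-D3(BJ)/def2-TZVP this step's barrier goes from 21.8 kcal/mol to 21.5 kcal/mol: by -0.3 kcal/mol. Its class, 130 steps computed alike, has a median of -0.4 kcal/mol for that change, with eight of ten from -1.5 kcal/mol to +0.2 kcal/mol: this step lies inside that span. A small median move, -0.4 kcal/mol: what counts on a next step of this class computed alike is the allowance, 1.1 kcal/mol around the barrier at B3LYP-D3(BJ)/def2-SVP with the median added: it held in eight of ten or more of these steps. This step's own sum, 21.4 kcal/mol, misses its barrier at B3LYP-D3(BJ)/def2-TZVP by 0.1 kcal/mol: within the allowance; without the median added the miss is 0.3 kcal/mol; this step is itself among the 130 steps counted.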